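The bonds to be made and broken are read from the reaction as drawn: `C[C:9]1=[C:10](Oc2ccccc2)[CH2:1][CH:5]=[CH:6][CH2:3]1>>C[c:9]1[c:10](Oc2ccccc2)[cH:1][cH:5][cH:6][cH:3]1.[H][H]`. The step drawn here, read from left to right, is a loss of dihydrogen from a cyclohexa-1,4-diene to an arene. One bond forms, H1-H3, and two bonds break, H1-C1 and C3-H3. The reactant, `C[C:9]1=[C:10](Oc2ccccc2)[CH2:1][CH:5]=[CH:6][CH2:3]1`, holds one six-membered ring of carbon atoms, which runs from C9 through C10, C1, C5, C6 and C3 and back to C9. Two of its ring bonds, C10-C9 and C6-C5, are drawn double, and the other four are drawn single. C9 bears a methyl group and C10 a phenoxy group, whose oxygen links the ring to a phenyl ring that takes no part in the bond changes. Neither of these two carbons carries a hydrogen, while C5 and C6 carry one hydrogen each. C1 and C3 are the two methylene carbons of the ring, and neither bears a substituent. H1 is one of the pair of hydrogens on C1, and H3 is one of the pair on C3. Two ring atoms separate C1 from C3 along either path round the ring: C10 and C9 on one side, C5 and C6 on the other. The four ring bonds at the methylene carbons, C1-C10, C1-C5, C9-C3 and C3-C6, gain double-bond character. The products are dihydrogen, `[H][H]`, made of H1 and H3, and `C[c:9]1[cH:3][cH:6][cH:5][cH:1][c:10]1Oc1ccccc1`, in which the six-membered ring is now a benzene ring. C1 and C3 each bear one hydrogen in it, and the oxygen on C10 links two benzene rings. Both barriers are electronic energies in the gas phase, counted from the reactant at its lowest located minimum, on geometries from B3LYP-D3(BJ)/def2-SVP. This step's barrier is 53.0 kcal/mol at M06-2X/def2-TZVP and 52.2 kcal/mol at ωB97M-V/def2-TZVP: it moves by -0.8 kcal/mol. The class's own record, 73 steps computed alike: a median move of -0.7 kcal/mol, eight of ten from -0.9 kcal/mol to -0.4 kcal/mol: this step lies inside that span. What to allow for on a next step of this class computed alike: 0.3 kcal/mol around the barrier at M06-2X/def2-TZVP with the class's median added, as in eight of ten or more of these steps. Held against this step: the sum, 52.3 kcal/mol, lies 0.1 kcal/mol from the barrier at ωB97M-V/def2-TZVP, 52.2 kcal/mol: inside the allowance.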